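`Br[c:2]1[cH:5][cH:7]o[cH:4]1.C[N:9]=[O:3]`

The bonds to be made are two: C4-N9 forms between a furan carbon and the nitroso nitrogen, and C7-O3 forms between the other carbon attached to the ring oxygen and the nitroso oxygen. No bond breaks outright. Four further bonds stay in place and change their order: N9-O3 drops to a single bond, C4-C2 drops to a single bond, C5-C7 drops to a single bond, and C2-C5 rises to a double bond. At the transition state the reacting atoms C4, C2, C5, C7, O3 and N9 form a ring of six atoms, on the endo approach. With labels on these atoms, the whole change is `Br[c:2]1[cH:5][cH:7]o[cH:4]1.C[N:9]=[O:3]>>C[N:9]1[C@H:4]2O[C@H:7]([CH:5]=[C:2]2Br)[O:3]1`.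

The ring partner, `Br[c:2]1[cH:5][cH:7]o[cH:4]1`, is a furan with a bromine atom on C2. That carbon is joined to C4 and to C5. C4 carries one hydrogen and is bonded to the ring oxygen; C5 carries one hydrogen and is bonded to C7; C7 carries one hydrogen and is bonded to that same oxygen. The bromine-bearing carbon is thus a direct neighbour of C4 and lies one atom further from C7. The other partner, `C[N:9]=[O:3]`, is nitrosomethane: a methyl group stands on N9, and O3 carries no substituent.

The product, `C[N:9]1[O:3][C@H:7]2[CH:5]=[C:2](Br)[C@@H:4]1O2`, is a bridged bicycle with C4 and C7 as its bridgeheads, each keeping its hydrogen. Three bridges join them: the former ring oxygen alone, the pair C2 and C5, and the pair N9 and O3. The bromine stays on C2, now an alkene carbon beside the bridgehead C4. The methyl group stays on N9, which is bonded to C4, while O3 is bonded to C7.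

This reaction's class has a card, which rests on 34 reactions of our own computing; each is, as drawn, a hetero-Diels-Alder reaction of a diene with a heterodienophile, and has a path that joins its two ends; all of them are computed here along the path that takes the endo approach, form pairings other than those of a cyclopentadiene, a furan, butadiene, a 1-substituted open-chain diene or a 2-substituted open-chain diene with an aliphatic aldehyde, and have 7 to 9 non-hydrogen atoms in all. The level is ωB97M-V/def2-TZVP//B3LYP-D3(BJ)/def2-SVP in the gas phase, the energies are electronic, and a barrier counts from the separated molecules. The card's median barrier is 13.6 kcal/mol, and eight of ten of its barriers lie between 11.8 kcal/mol and 19.4 kcal/mol. How far such an estimate carries, the members show: left out in turn and given the median of the others, they are missed by 2.8 kcal/mol on the mean; for 59% of them the estimate lies within two kcal/mol. For this reaction the estimate, the median of the other members, is 13.5 kcal/mol. Its calculated barrier is 18.5 kcal/mol. Among the card's barriers this one lies inside the span that holds eight of ten. At 5.0 kcal/mol too low, the estimate's miss is larger than the card's mean error of 2.8 kcal/mol. At the saddle point, C4-N9: between 1.66 Å and 1.97 Å in eight of ten of the card's reactions, 1.93 Å by the card's estimate, 1.66 Å in the calculation; C7-O3: between 2.06 Å and 2.64 Å in eight of ten of the card's reactions, 2.57 Å by the card's estimate, 2.07 Å in the calculation. By how far its bonds have changed, this is a central transition state.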